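`C[C:6](=[O:9])[C@@:8](O)([O-:5])[CH:2](F)F`

Two neighbouring carbons stand at the centre of the drawing. C8 bears a hydroxyl group, the negatively charged oxygen O5 and the difluoromethyl carbon C2, whose own substituents are two fluorines and one hydrogen. C6, its neighbour, bears a methyl group and the carbonyl oxygen O9. Written with labels, the step is `C[C:6](=[O:9])[C@@:8](O)([O-:5])[CH:2](F)F>>C[C@:6]([O-:9])([C:8](O)=[O:5])[CH:2](F)F`.

As drawn, from left to right, this step is a 1,2-shift of a carbon group in the hydroxide adduct of an aliphatic 1,2-diketone, the migration step of the benzilic acid rearrangement.

Reading the two sides against each other, C2-C6 forms and C8-C2 breaks, so the difluoromethyl carbon C2 changes its neighbour from C8 to C6. In the drawing, C6-O9 drops to a single bond and O5-C8 rises to a double bond. The formal negative charge stands on O5 in the reactant and on O9 in the product. C8 keeps its hydroxyl group and, with O5, makes up a carboxylic acid group in the product. C6 there carries the methyl group, C2, C8 and O9, through four single bonds.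

What the drawing leaves open is how the path runs from one side to the other: how high it climbs, and where on it the transition state stands. Energies are given in electronic energy at B3LYP-D3(BJ)/ma-def2-SVP (with p functions on hydrogen) in a conductor-like polarizable continuum model of water, unless something else is named, and a barrier is counted from the minimum at the reactant end of the path; the geometries were optimised in that medium too. For the bonds, bond orders are Wiberg bond orders in the IAO basis. Along the path the bonds change in one stage.

Start with C2 and its two bonds, C8-C2 and C2-C6. 23% into the stretch of the path in which the bonds change, the electronic energy at B3LYP-D3(BJ)/ma-def2-SVP (with p functions on hydrogen) in a conductor-like polarizable continuum model of water stands at 20.2 kcal/mol above the minimum at the reactant end of the path; C2-C6 is 2.38 Å long (bond order 0.09), C8-C2 is 1.91 Å long (0.58).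

Where does the transition state lie? The transition state lies at 43% of the stretch of the path in which the bonds change.

How do C2-C6 and C8-C2 stand at that point? 43% into the stretch of the path in which the bonds change, the electronic energy at B3LYP-D3(BJ)/ma-def2-SVP (with p functions on hydrogen) in a conductor-like polarizable continuum model of water stands at 24.0 kcal/mol above the minimum at the reactant end of the path; C2-C6 is 2.27 Å long (bond order 0.24), C8-C2 is 2.15 Å long (0.31).

How far have the bond changes come at the transition state? Judged by how far the bond changes have come at the transition state, 45% on average (under 40% early, over 60% late), the transition state is central; the per cent of the stretch says where it lies on the way, which is another measure.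

How high is the transition state? The calculation gives a barrier of 24.0 kcal/mol in electronic energy above the minimum at the reactant end of the path at B3LYP-D3(BJ)/ma-def2-SVP (with p functions on hydrogen) in a conductor-like polarizable continuum model of water. Beside it stands a barrier of 27.7 kcal/mol in electronic energy above the minimum at the reactant end of the path at ωB97M-V/def2-TZVP//B3LYP-D3(BJ)/ma-def2-SVP (with p functions on hydrogen) in a conductor-like polarizable continuum model of water.

Past the transition state, the atoms to look at are again C8, C2 and C6. 75% into the stretch of the path in which the bonds change, the electronic energy at B3LYP-D3(BJ)/ma-def2-SVP (with p functions on hydrogen) in a conductor-like polarizable continuum model of water stands at 15.9 kcal/mol above the minimum at the reactant end of the path; C2-C6 is 1.92 Å long (bond order 0.61), C8-C2 is 2.36 Å long (0.07). The point at 75% of that stretch is not the path's end: its energy stands 21.0 kcal/mol above the minimum at the product end of the path. The step has a -5.1 kcal/mol reaction energy in electronic energy between the minima at the two ends of the path at B3LYP-D3(BJ)/ma-def2-SVP (with p functions on hydrogen) in a conductor-like polarizable continuum model of water.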